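`CC(=O)O/[CH:2]=[CH:7]\[CH:9]=[CH2:8].O=C/[CH:1]=[CH:4]/Cl`

Two carbon-carbon bonds have to be made in this step, and none is broken outright: C8-C1 forms and C2-C4 forms. Around them the remaining bonds of the reacting carbons are redrawn. C8-C9 drops to a single bond, C7-C2 drops to a single bond, C1-C4 drops to a single bond, and C9-C7 rises to a double bond. The diene `[CH2:8]=[CH:9]/[CH:7]=[CH:2]\OC(C)=O` carries an acetoxy group on C2, while its other terminus, C8, is a plain methylene end. Its partner `O=C/[CH:1]=[CH:4]/Cl` bears the aldehyde group on C1 and the chlorine on C4. The product `CC(=O)O[C@H]1C=CC[C@@H](C=O)[C@@H]1Cl` is a cyclohexene in which the acetoxy-bearing carbon and the chlorine-bearing carbon are neighbours. At the saddle point the reacting atoms form a ring of six atoms, in the exo arrangement, with the diene s-cis.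

The saddle point and the minima on both sides of it were optimised at B3LYP-D3(BJ)/def2-SVP in the gas phase; all other levels considered are single points on those structures. Two questions are then open. How high is the barrier at the level of the geometries? What does each of the other levels make of it?

On conventions, barriers are counted from the separated molecules; unless something else is named they are given in electronic energy, in the gas phase, at B3LYP-D3(BJ)/def2-SVP. For the cycloaddition the optimisation level yields a barrier in electronic energy above the separated molecules at B3LYP-D3(BJ)/def2-SVP in the gas phase that comes to 11.2 kcal/mol. The single points begin with a barrier in electronic energy above the separated molecules at B3LYP/6-31G(d)//B3LYP-D3(BJ)/def2-SVP in the gas phase that comes to 24.1 kcal/mol. Next in the series is a barrier in electronic energy above the separated molecules at B3LYP-D3(BJ)/6-31G(d)//B3LYP-D3(BJ)/def2-SVP in the gas phase that comes to 11.0 kcal/mol. The fourth entry is a barrier in electronic energy above the separated molecules at PBE0-D3(BJ)/def2-TZVP//B3LYP-D3(BJ)/def2-SVP in the gas phase that comes to 15.2 kcal/mol. The series closes with a barrier in electronic energy above the separated molecules at ωB97X-D/def2-TZVP//B3LYP-D3(BJ)/def2-SVP in the gas phase that comes to 22.0 kcal/mol.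

The reaction energies are taken in the same sequence. The level of the geometries returns a reaction energy of -44.0 kcal/mol in electronic energy between the separate, relaxed molecules of the two sides at B3LYP-D3(BJ)/def2-SVP in the gas phase. The single points give a reaction energy of -32.3 kcal/mol in electronic energy between the separate, relaxed molecules of the two sides at B3LYP/6-31G(d)//B3LYP-D3(BJ)/def2-SVP in the gas phase, and then a reaction energy of -44.2 kcal/mol in electronic energy between the separate, relaxed molecules of the two sides at B3LYP-D3(BJ)/6-31G(d)//B3LYP-D3(BJ)/def2-SVP in the gas phase. The remaining two entries are a reaction energy of -45.4 kcal/mol in electronic energy between the separate, relaxed molecules of the two sides at PBE0-D3(BJ)/def2-TZVP//B3LYP-D3(BJ)/def2-SVP in the gas phase and a reaction energy of -42.6 kcal/mol in electronic energy between the separate, relaxed molecules of the two sides at ωB97X-D/def2-TZVP//B3LYP-D3(BJ)/def2-SVP in the gas phase.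

What remains is the size and direction of each shift in the barrier for this one saddle point. Set against B3LYP-D3(BJ)/def2-SVP, B3LYP/6-31G(d)//B3LYP-D3(BJ)/def2-SVP raises the barrier, counted from the separated molecules, by 12.9 kcal/mol, both in electronic energy in the gas phase. Set against B3LYP-D3(BJ)/def2-SVP, B3LYP-D3(BJ)/6-31G(d)//B3LYP-D3(BJ)/def2-SVP moves the barrier, counted from the separated molecules, by 0.2 kcal/mol, which counts as about the same, both in electronic energy in the gas phase. Set against B3LYP-D3(BJ)/def2-SVP, PBE0-D3(BJ)/def2-TZVP//B3LYP-D3(BJ)/def2-SVP raises the barrier, counted from the separated molecules, by 4.0 kcal/mol, both in electronic energy in the gas phase. Set against B3LYP-D3(BJ)/def2-SVP, ωB97X-D/def2-TZVP//B3LYP-D3(BJ)/def2-SVP raises the barrier, counted from the separated molecules, by 10.8 kcal/mol, both in electronic energy in the gas phase.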